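What sits on the reacting atoms in `C[C:8](=[CH2:6])[C:1](F)=[CH2:9].CCC[CH:7]=[O:5]>>CCC[C@@H:7]1[CH2:6][C:8](C)=[C:1](F)[CH2:9][O:5]1`? In the diene `[CH2:6]=[C:8](C)[C:1](=[CH2:9])F`, C8 carries a methyl group and C1 carries a fluorine. C6 and C9 are bare methylene ends, with C6 joined to C8 and C9 joined to C1. In the aldehyde `CCC[CH:7]=[O:5]`, C7 carries a propyl group and a hydrogen, and O5 is the carbonyl oxygen. What has to change? C6-C7 forms and C9-O5 forms, closing the six-membered ring of `CCC[C@@H:7]1[CH2:6][C:8](C)=[C:1](F)[CH2:9][O:5]1`. C8-C1 rises to a double bond, C6-C8 drops to a single bond, C1-C9 drops to a single bond, and C7-O5 drops to a single bond. The step drawn here, read from left to right, is a hetero-Diels-Alder reaction of a diene with a heterodienophile. The saddle point in question is the exo one.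

What could the structures alone say about the energies? The forecaster reasoned that neither substituent on the diene would activate it strongly, and that the aldehyde would be a weaker dienophile than a typical electron-poor alkene. It expected the absence of an acid to count against the reaction too, since nothing would polarize the carbonyl. For the overall change, the forecaster expected a release of energy from trading the three pi bonds for two sigma bonds and one new pi bond. It expected less release than from an all-carbon cycloaddition because the lost carbonyl pi bond would be strong. It also expected the substituted double bond of the product to stabilize the ring somewhat.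

How high is the barrier, and on what terms? One convention applies throughout: unless the sentence names something else, read every energy as electronic energy at ωB97M-V/def2-TZVP on geometries from B3LYP-D3(BJ)/def2-SVP in the gas phase and every barrier as measured from the separated molecules. On those terms the calculation arrives at a 30.2 kcal/mol barrier at ωB97M-V/def2-TZVP//B3LYP-D3(BJ)/def2-SVP in the gas phase, in electronic energy, above the separated molecules. The blind forecast of 27.0 kcal/mol for the barrier in electronic energy above the separated molecules at ωB97M-V/def2-TZVP//B3LYP-D3(BJ)/def2-SVP in the gas phase lies 3.2 kcal/mol under the calculated value.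

Is that bare figure the only one to quote? Zero-point energy is the first correction to ask about, and it brings a 31.8 kcal/mol barrier at ωB97M-V/def2-TZVP//B3LYP-D3(BJ)/def2-SVP in the gas phase, in electronic energy with zero-point energy, above the separated molecules. The enthalpy of activation is the heat content of the saddle point minus that of the starting molecules: electronic energy plus zero-point and thermal energy and the pressure-volume term. That quantity comes to a 31.2 kcal/mol barrier at ωB97M-V/def2-TZVP//B3LYP-D3(BJ)/def2-SVP in the gas phase, in enthalpy, above the separated molecules. What about free energy? The harmonic treatment yields a 44.3 kcal/mol barrier at ωB97M-V/def2-TZVP//B3LYP-D3(BJ)/def2-SVP in the gas phase, in free energy (harmonic, 1 atm), above the separated molecules. Does the handling of low modes matter? Grimme's treatment yields a 45.2 kcal/mol barrier at ωB97M-V/def2-TZVP//B3LYP-D3(BJ)/def2-SVP in the gas phase, in free energy (low modes after Grimme, 1 atm), above the separated molecules. And the standard state? The harmonic treatment then yields a 42.4 kcal/mol barrier at ωB97M-V/def2-TZVP//B3LYP-D3(BJ)/def2-SVP in the gas phase, in free energy (harmonic, 1 M), above the separated molecules. The low-mode treatment yields a 43.3 kcal/mol barrier at ωB97M-V/def2-TZVP//B3LYP-D3(BJ)/def2-SVP in the gas phase, in free energy (low modes after Grimme, 1 M), above the separated molecules.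

Does the electronic figure depend on the functional? With the saddle point and the minima on both sides kept as optimised at B3LYP-D3(BJ)/def2-SVP, the barrier in electronic energy above the separated molecules in the gas phase comes to 24.3 kcal/mol at B3LYP-D3(BJ)/def2-SVP, 30.7 kcal/mol at M06-2X/def2-TZVP, 22.6 kcal/mol at PBE0-D3(BJ)/def2-SVP and 30.2 kcal/mol at ωB97M-V/def2-TZVP. How far do two of these stand from the level behind the geometries? With B3LYP-D3(BJ)/def2-SVP as the reference, M06-2X/def2-TZVP//B3LYP-D3(BJ)/def2-SVP gives a barrier, counted from the separated molecules, that is 6.4 kcal/mol higher, in electronic energy in the gas phase. With B3LYP-D3(BJ)/def2-SVP as the reference, PBE0-D3(BJ)/def2-SVP//B3LYP-D3(BJ)/def2-SVP gives a barrier, counted from the separated molecules, that is 1.7 kcal/mol lower, in electronic energy in the gas phase.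

What remains is the medium. At B3LYP-D3(BJ)/def2-SVP, in electronic energy, a conductor-like polarizable continuum model of acetonitrile in place of the gas phase raises the barrier, counted from the separated molecules, by 1.2 kcal/mol. Then at B3LYP-D3(BJ)/def2-SVP, in electronic energy, the SMD (solvation model based on density) continuum model of acetonitrile in place of the gas phase moves the barrier, counted from the separated molecules, by 0.5 kcal/mol: the two values count as about the same. In the remaining two cases, at B3LYP-D3(BJ)/def2-SVP, in electronic energy, a conductor-like polarizable continuum model of toluene in place of the gas phase moves the barrier, counted from the separated molecules, by 0.6 kcal/mol: the two values count as about the same, and at B3LYP-D3(BJ)/def2-SVP, in electronic energy, the SMD (solvation model based on density) continuum model of toluene in place of the gas phase moves the barrier, counted from the separated molecules, by 0.4 kcal/mol: the two values count as about the same.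

Where does the step lead? The calculation reaches a reaction energy of -26.3 kcal/mol at ωB97M-V/def2-TZVP//B3LYP-D3(BJ)/def2-SVP in the gas phase, in electronic energy, between the separate, relaxed molecules of the two sides. The blind forecast of -21.0 kcal/mol for the reaction energy in electronic energy between the separate, relaxed molecules of the two sides at ωB97M-V/def2-TZVP//B3LYP-D3(BJ)/def2-SVP in the gas phase lies 5.3 kcal/mol over the calculated value. The path's end points give a reaction energy of -24.8 kcal/mol at ωB97M-V/def2-TZVP//B3LYP-D3(BJ)/def2-SVP in the gas phase, in electronic energy, between the minima at the two ends of the path. The geometry level gives a reaction energy of -24.2 kcal/mol at B3LYP-D3(BJ)/def2-SVP in the gas phase, in electronic energy, between the minima at the two ends of the path.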